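What barrier does the step `CC1=N[C@H](C)[N@@+:7]2(C)[CH-:6][C@@H:9]12>>CC1=NC(C)[N:7](C)[CH:6]=[CH:9]1` have in each of two kinds of calculation, how does the gap between them stand among the steps of its class, and what allowance belongs to a next step of that class?

The steps of one class all share one pattern of changing bonds between the same elements; in this step a carbon-nitrogen bond breaks and a carbon-carbon single bond becomes a double bond; the members are steps that start from one molecule, taken from a public data set and computed anew. The class takes in which changing bonds share an atom and leaves out all else in a structure; in size the members go up to 10 non-hydrogen atoms.

N7 bears a methyl group and a formal positive charge, and it is bonded to a ring carbon that carries a methyl group and one hydrogen. C6 bears one hydrogen and a formal negative charge. C9 bears one hydrogen and is bonded to a ring carbon that carries a methyl group and a double bond to the other ring nitrogen. The reactant is a neutral bicycle: N7, C6 and C9 make up a three-membered ring, and N7-C9 is also an edge of a five-membered ring that holds both nitrogens. In the step, N7-C9 breaks and C6-C9 rises to a double bond. At the saddle point the reacting atoms form a ring of three atoms. The product is a six-membered ring with both nitrogens in it and no formal charges: C6 and C9 carry its new double bond, each with one hydrogen, and N7 is a neutral nitrogen with three single bonds.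

On geometries from B3LYP-D3(BJ)/def2-SVP throughout: electronic energies in the gas phase, with barriers from the minimum at the reactant end of the path. This step's barrier reads 22.1 kcal/mol at M06-2X/def2-TZVP and 20.4 kcal/mol at ωB97M-V/def2-TZVP, a move by -1.7 kcal/mol. The 87 steps of its class computed alike show -0.9 kcal/mol in the median for that change, eight of ten between -1.5 kcal/mol and -0.3 kcal/mol: this step lies under the lower end of that span. A next step of this class computed alike: its barrier at M06-2X/def2-TZVP plus the class's median, give or take 0.6 kcal/mol, is what to expect at ωB97M-V/def2-TZVP: it held in eight of ten or more of these steps. With nothing added this step's barriers at M06-2X/def2-TZVP and at ωB97M-V/def2-TZVP lie 1.7 kcal/mol apart; with the median added the sum reads 21.2 kcal/mol and misses by 0.8 kcal/mol: outside the allowance. This step belongs to the 87 steps counted.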